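The forecaster had the structures, the bonds that change, the level and the medium in front of it, and it had no number from the calculation. So let us put on the board what it saw: `C[CH:9]=[N+:8]=[N-:5].C[C:2]#[C:6]c1ccoc1>>C[C@@H:9]1[N:8]=[N:5][C:6](c2ccoc2)=[C:2]1C`.

The step drawn here, read from left to right, is a 1,3-dipolar cycloaddition of a diazo compound to an alkyne.

Partner A is `C[CH:9]=[N+:8]=[N-:5]`, which bears N5, N8 and C9, and partner B is `C[C:2]#[C:6]c1ccoc1`, which bears C2 and C6.

We read the drawing first. The chain C9, N8, N5 carries a methyl group on C9, and the triple bond C2-C6 carries a methyl group on C2 and the furyl ring on C6. C9-C2 forms and N5-C6 forms, so a ring of five atoms closes.

The forecaster reasoned that C9 would carry the nucleophilic character of the dipole. It reasoned that the methyl group on C9 would raise that character further. It thought that the electron excess developing at C6 would spread into the furyl ring. The forecaster concluded that the two bonds would form together but unequally, with the attack of C9 on C2 leading. It expected C9-C2 to be clearly shorter than N5-C6 at the saddle point.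

The forecaster judged that an internal alkyne would be a fairly unreactive partner. It thought that the furyl ring would activate only mildly, and it reasoned that the step should not be very fast. It argued that the good nucleophile in the dipole would work the other way. The forecaster assumed that counting from a weakly bound complex would add a little. It inferred a figure for the barrier from these points. The forecaster expected both forming bonds to be still short of their final lengths and the alkyne to be moderately bent. It concluded that the transition state would sit in the middle of the path.

Now we turn to the calculation. In the calculation the path runs in one stage, and the saddle point has a single imaginary frequency of 433i cm-1. We look at the motion of the two new bonds. C9-C2 makes up 66% of the stretching of the two forming bonds in the imaginary mode, and N5-C6 makes up 34% of the stretching of the two forming bonds in the imaginary mode.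

Then come the distances. The optimised structure has C9-C2 at 2.26 Å at the transition state. The forecast of 2.25 Å for C9-C2 is 0.01 Å shorter than the calculated value and counts as a hit. For the bond from nitrogen to the alkyne, the same structure has N5-C6 at 2.37 Å. The forecast of 2.50 Å for N5-C6 is 0.13 Å longer than the calculated value and counts as a hit. For scale, we write beside them C9-C2 at 1.50 Å at the product end of the path and N5-C6 at 1.44 Å.

How far have the bonds come? The charges are IAO charges and the bond orders are of Wiberg's kind, in the IAO basis, at B3LYP-D3(BJ)/def2-SVP. On the new bonds we read a bond order of 0.29 for C9-C2 at the transition state and a bond order of 0.23 for N5-C6. Inside the partners we read a bond order of 1.31 for C9-N8, a bond order of 2.44 for C2-C6 and a bond order of 2.29 for N8-N5. C9-C2 has covered 29% of the way to its product bond order, and N5-C6 has covered 21% of the way to its product bond order. The two forming bonds have made 25% of their change in bond order on average, and the computed structure has a synchronicity of 0.85 at the transition state. The blind forecast that the transition state would be central does not hold: the saddle point is early.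

What about charge and orbitals? Partner A has given up 0.11 e of charge at the transition state, and partner B has taken up 0.11 e of charge at the transition state. For the frontier orbitals of the two molecules, the gap from the HOMO of partner A to the LUMO of partner B at B3LYP-D3(BJ)/def2-SVP, 5.4 eV, is larger than the gap from the HOMO of partner B to the LUMO of partner A at B3LYP-D3(BJ)/def2-SVP, 4.9 eV.

Energy is the last question on the board. Energies are given in electronic energy at PBE0-D3(BJ)/def2-TZVP//B3LYP-D3(BJ)/def2-SVP in the gas phase and a barrier is counted from the complex of the two partners, unless something else is named. Across the whole path we write down a reaction energy that comes to -56.0 kcal/mol in electronic energy between the minima at the two ends of the path at PBE0-D3(BJ)/def2-TZVP//B3LYP-D3(BJ)/def2-SVP in the gas phase.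

What does it cost to bend the partners into shape? The electronic distortion energy of partner B at B3LYP-D3(BJ)/def2-SVP in the gas phase, 12.8 kcal/mol, is smaller than that of partner A, 15.5 kcal/mol. The attraction between the bent partners enters as well. The 15.5 kcal/mol of electronic energy to distort partner A, the 12.8 kcal/mol of electronic energy to distort partner B and the electronic interaction energy of -14.2 kcal/mol between them add up to the barrier of 14.1 kcal/mol in electronic energy above the separated molecules at B3LYP-D3(BJ)/def2-SVP in the gas phase.

For the saddle point above the complex, the calculation gives a barrier of 19.5 kcal/mol in electronic energy above the complex of the two partners at PBE0-D3(BJ)/def2-TZVP//B3LYP-D3(BJ)/def2-SVP in the gas phase. The blind forecast of 17.0 kcal/mol for the barrier in electronic energy above the complex of the two partners at PBE0-D3(BJ)/def2-TZVP//B3LYP-D3(BJ)/def2-SVP in the gas phase lies 2.5 kcal/mol under the calculated value.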